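Take the reactant end of the path, where the two molecules are still separate and none of the drawn changes has started. On one side stands the nitrile ylide `FC(F)(F)c1ccc([C:3]#[N+:1][CH2-:5])cc1`, on the other the cyano compound `CN(C)[C:7]#[N:9]`. The change to follow is `FC(F)(F)c1ccc([C:3]#[N+:1][CH2-:5])cc1.CN(C)[C:7]#[N:9]>>CN(C)[C:7]1=[N:9][CH2:5][N:1]=[C:3]1c1ccc(C(F)(F)F)cc1`.

As drawn, from left to right, this step is a 1,3-dipolar cycloaddition of a nitrile ylide to a cyano group.

Read the drawing as you would read any reaction scheme. In the ylide, C3 carries a benzene ring, and that ring has a trifluoromethyl group para to C3. N1 sits between C3 and C5 with the formal plus charge, and C5 is the methylene end with the formal minus charge. In the other molecule, C7 carries the dimethylamino group and is triple-bonded to N9, which has nothing else attached.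

Two bonds form: C3-C7 and C5-N9. C7-N9 and N1-C3 are each drawn triple in the reactant and double in the product. The product as drawn is a neutral molecule with a five-membered ring. C5 ends up as the ring methylene between N1 and N9, the benzene ring stays on C3, and the dimethylamino group stays on C7. Every heavy atom of both molecules stays in the product, and nothing is lost along the way.

For anyone planning around this step, the useful things are where the transition state sits, how high it is and what the energy balance comes to. For the numbers that come, unless something else is named, barriers are counted from the complex of the two partners and given in electronic energy, in the gas phase, at B3LYP-D3(BJ)/def2-SVP. Also, by bond order is meant the Wiberg bond order in the IAO basis, by charge the IAO charge.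

Where does the transition state lie? 35% of the stretch of the path in which the bonds change lies before the transition state. Take the four atoms of the new bonds, C3, C7, C5 and N9: at 35% of the stretch of the path in which the bonds change, the electronic energy at B3LYP-D3(BJ)/def2-SVP in the gas phase is 16.2 kcal/mol above the complex of the two partners, with C3-C7 at 2.20 Å (bond order 0.29), C5-N9 at 2.49 Å (0.19).

How high is the climb? The calculation gives a barrier of 16.2 kcal/mol in electronic energy above the complex of the two partners at B3LYP-D3(BJ)/def2-SVP in the gas phase. Beside it stands a barrier of 15.6 kcal/mol in electronic energy above the complex of the two partners at ωB97M-V/def2-TZVP//B3LYP-D3(BJ)/def2-SVP in the gas phase.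

How far have the bond changes come at the transition state? Judged by how far the bond changes have come at the transition state, 23% on average (under 40% early, over 60% late), the transition state is early; the per cent of the stretch says where it lies on the way, which is another measure. Along the path the bonds change in one stage.

Next, look at the same two bonds, C3-C7 and C5-N9: at 97% of the stretch of the path in which the bonds change, the electronic energy at B3LYP-D3(BJ)/def2-SVP in the gas phase is 44.3 kcal/mol below the complex of the two partners, with C3-C7 at 1.61 Å (bond order 0.95), C5-N9 at 1.57 Å (0.96).

The path goes on beyond the point at 97% of that stretch: the energy there is still 12.9 kcal/mol above the minimum at the product end of the path.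

The step has a reaction energy that comes to -57.2 kcal/mol in electronic energy between the minima at the two ends of the path at B3LYP-D3(BJ)/def2-SVP in the gas phase.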